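Let us begin with what the forecaster could see: the drawn structures and the bonds that change. It saw no number of the calculation, neither an energy nor a length. We put the step on the board as drawn: `OC(=O)c1[c:9]([CH:7]N2CCN(CC2)C)c2c(n1Cc1ccccc1)cccc2.[CH2:5]=[CH:2]C#N>>c1([c:9](c2ccccc2n1Cc1ccccc1)[C@H:7](N1CCN(CC1)C)[CH2:5][CH:2]C#N)C(=O)O`.

What happens here is an addition of a carbon radical to an alkene that carries an acceptor group.

Let us read the two partners. In the substrate, `c1(ccccc1)Cn1c2ccccc2[c:9]([CH:7]N2CCN(C)CC2)c1C(=O)O`, the radical carbon C7 bears one hydrogen and a nitrogen of the piperazine ring, and it is joined to C9 of the indole. The ring carbon next to C9 carries the carboxylic acid, and the indole nitrogen carries a benzyl group. In the acrylonitrile, `C(#N)[CH:2]=[CH2:5]`, C5 is the methylene end and C2 carries the cyano group. One bond forms, C7-C5, and C5-C2 falls to a single bond. In the product, `N1(CCN(CC1)[C@@H:7]([c:9]1c(n(Cc2ccccc2)c2ccccc21)C(O)=O)[CH2:5][CH:2]C#N)C`, C2 carries the cyano group and the unpaired electron.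

What did the forecaster make of this? It reasoned that the nitrogen lone pair and the indole ring would both stabilise the radical at C7. The forecaster inferred that such a radical should be nucleophilic and well matched to the alkene. It expected charge transfer into the acceptor orbital of the acrylonitrile to lower the electronic barrier. The forecaster assumed that lost soft modes would add a free-energy penalty. It thought that prior association of the partners would limit this penalty. For the forming bond, the forecaster expected a long distance at the saddle point. It reasoned that this distance should be slightly shorter than for very reactive radicals because this radical is stabilised.

Now we turn to the calculation.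

A neural network potential named OrbMol v2 supplied both geometries and energies. Values are gas-phase free energy (1 atm, 298 K, low modes treated after Grimme), counted from the complex of both partners.

The height of the step comes first, and the computation gives a 15.5 kcal/mol barrier. The blind guess of 9.0 kcal/mol for the barrier lies 6.5 kcal/mol under the calculated value. A single conformer and arrangement of the partners was followed, and a lower one is not ruled out.

Beside it we write a reaction energy of -3.1 kcal/mol between the two end minima.

Now we look at the geometry, one bond at a time. The alkene unit shows C5-C2 measuring 1.33 Å in the path's first minimum, C5-C2 measuring 1.38 Å at the saddle and C5-C2 measuring 1.49 Å at the product end. On the substrate side we have a C7-C9 separation of 1.39 Å in the path's first minimum, C7-C9 measuring 1.45 Å in the transition state and C7-C9 measuring 1.51 Å at the path's end.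

That leaves the bond between the two partners. On the board we set C7-C5 measuring 1.55 Å in the path's last minimum beside C7-C5 of length 2.09 Å in the transition structure. The guess of 2.27 Å for C7-C5 is 0.18 Å longer than the calculated value. The potential stands in for ωB97M-V in def2-TZVPD.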